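The bonds to be made and broken, named by their atom labels, are read off the reaction `FC(F)(F)[C:2]#[N+:3][O-:6].CO[C:8]1=[CH:1]CCC1=O>>CO[C@:8]12C(=O)CC[C@H:1]1[C:2](C(F)(F)F)=[N:3][O:6]2`. The step drawn here, read from left to right, is a 1,3-dipolar cycloaddition of a nitrile oxide to an alkene. Two molecules stand on the left. The nitrile oxide `[O-:6][N+:3]#[C:2]C(F)(F)F` has C2 triple-bonded to N3, a trifluoromethyl group on C2, a formal positive charge on N3 and a formal negative charge on O6. The alkene `CO[C:8]1=[CH:1]CCC1=O` is a five-membered cyclic ketone whose ring double bond is C1-C8. C8 carries a methoxy group and is bonded to the ring carbonyl carbon; C1 carries one hydrogen and is bonded to a ring methylene. One molecule stands on the right, the bicyclic ketone `CO[C@@:8]12[O:6][N:3]=[C:2](C(F)(F)F)[C@@H:1]1CCC2=O`. Two bonds form: C2-C1 joins the former nitrile carbon to the hydrogen-bearing alkene carbon, and O6-C8 joins the oxide oxygen to the methoxy-bearing alkene carbon. No pair of bonded atoms comes apart in the drawing. C1-C8 drops to a single bond, and C2-N3 is drawn as a double bond on the right. N3 and O6 carry no formal charge in the product. The atoms C1, C2, N3, O6 and C8 make up a new five-membered ring, which shares C1-C8 with the carbocyclic ring of the ketone. In the product, C8 is bonded to O6, the methoxy oxygen, C1 and the carbonyl carbon, while C1 is bonded to its hydrogen, C2, C8 and the ring methylene. The product is drawn with a defined configuration at both C1 and C8.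

Electronic energies in the gas phase are used throughout; only the level of the energy changes: the geometries are those of B3LYP-D3(BJ)/def2-SVP; each reaction energy is taken between the separate, relaxed molecules of the two sides. At B3LYP-D3(BJ)/def2-SVP this step's reaction energy is -45.8 kcal/mol; at ωB97M-V/def2-TZVP it is -52.7 kcal/mol: a shift of -6.9 kcal/mol. Within the class, over 1,539 counted steps, shifts run from -9.6 kcal/mol to -5.8 kcal/mol in eight cases of ten, with a median of -7.2 kcal/mol; this step, one of those counted, lies inside that span. For a further step in this class, the reaction energy at ωB97M-V/def2-TZVP is estimated as the one at B3LYP-D3(BJ)/def2-SVP less 7.2 kcal/mol, with a margin of 2.4 kcal/mol (how far the span above reaches from its median); such a margin covers the move from one level to the other and says nothing of the error left at the second. Applied to this step, the rule turns -45.8 kcal/mol into -53.0 kcal/mol (less 7.2 kcal/mol); the calculation at ωB97M-V/def2-TZVP has -52.7 kcal/mol; the difference, 0.3 kcal/mol, is inside the margin.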